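What exactly changes between the two sides of this step, atom by atom?

Let us take it from the drawing, with the reacting atoms labelled: `COC(=O)[C:4](/[CH:8]=[N:1]/c1c(F)c(F)c(F)c(F)c1F)=[N+:5]=[N-:2]>>COC(=O)[c:4]1[cH:8][n:1](-c2c(F)c(F)c(F)c(F)c2F)[n:2][n:5]1`. As drawn, from left to right, this step is a ring closure of an alpha-diazoimine to a 1,2,3-triazole.

Look at the left side first. C4 carries a methyl ester group, bonded through the ester's carbonyl carbon. C4 also belongs to the diazo unit: it is double-bonded to N5, and N5 is double-bonded to N2, with a formal plus charge on N5 and a formal minus charge on N2. The third partner of C4 is C8, a carbon with one hydrogen. C8 is double-bonded to N1, the imine nitrogen, and N1 carries a phenyl ring with a fluorine on each of its five free positions. N1 and N2 stand at the two ends of this open chain.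

Now the right side. This molecule is a five-membered ring of two carbons and three nitrogens, bearing the methyl ester group and the fluorinated phenyl ring, and it has no formal charges. Its atoms run C4, C8, N1, N2, N5 and back to C4. N2 and N5 carry no substituent. The one new bond is N1-N2, and no connection between atoms is gone. With the ring written in alternating single and double bonds, C8-C4 rises to a double bond, and N1-C8 and C4-N5 each drop to a single bond.

The geometries come from B3LYP-D3(BJ)/def2-SVP and stay the same at both levels; reaction energies are differences between the reactant and the product, each at its lowest located minimum; electronic energies in the gas phase are used throughout. From B3LYP-D3(BJ)/def2-SVP to B3LYP-D3(BJ)/def2-TZVP this step's reaction energy goes from -8.0 kcal/mol to -6.0 kcal/mol; that is a shift of +2.0 kcal/mol. Among the 92 steps counted for this class, the same change of level shifts the reaction energy by +2.3 kcal/mol in the median, by +1.9 kcal/mol to +2.8 kcal/mol in eight of ten; among those counted, this step lies inside that span. With a further step of this class in hand, its reaction energy at B3LYP-D3(BJ)/def2-SVP plus 2.3 kcal/mol stands for the one at B3LYP-D3(BJ)/def2-TZVP, give or take 0.5 kcal/mol, that span's farthest reach from its median; what the margin covers is the shift's spread among the counted steps, not the error of either level. For this step the rule yields -8.0 kcal/mol plus 2.3 kcal/mol, that is -5.7 kcal/mol, against -6.0 kcal/mol at B3LYP-D3(BJ)/def2-TZVP; 0.3 kcal/mol apart, inside the margin.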